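`[NH:2]=[CH2:5].CC(C)[C:3](C)([OH:1])[CH2:8]N`

The forecaster pictured the six reacting atoms O1, H1, N2, C5, C8 and C3 closing into a ring, with the hydroxyl hydrogen expected to sit between oxygen and nitrogen. The two reactants are `[NH:2]=[CH2:5]` and `CC(C)[C:3](C)([OH:1])[CH2:8]N`; the two products are `N[CH2:8][CH2:5][NH2:2]` and `CC(C)[C:3](C)=[O:1]`. Read off these drawings, C8-C5 forms, N2-H1 forms, C3-C8 breaks and O1-H1 breaks. C3-O1 rises to a double bond, and C5-N2 drops to a single bond.

The forecaster reasoned that the methyl and isopropyl groups on C3 would weaken the carbon-carbon bond to be given up. The forecaster thought that the amino group on C8 would let the departing carbon carry some carbanion-like character toward C5. The forecaster judged N2 to be a good acceptor for the hydroxyl proton, and it reasoned that the hydrogen transfer would therefore be favourable. Against this, the forecaster argued that giving up a carbon-carbon single bond along with a proton shift would demand a price in energy, since the two heteroatoms were thought to be not pre-organised in the separated reactants. From these considerations the forecaster inferred a value for the barrier, a stretched length for each of the two breaking bonds, and a transition state that should be central.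

The RGD1 data set gives the saddle point and the energies: electronic energies at B3LYP-D3/TZVP in the gas phase, each side as the set optimised it, each molecule on its own. Ours, on the set's geometries, are the bond orders (Wiberg, IAO basis) and the IAO charges, at B3LYP-D3(BJ)/def2-SVP. The set assigned the saddle point to this reaction with a trained classifier, and it reports no path followed from it at a DFT level.

The geometry comes before the energies. At the carbon-carbon bond that is given up, the optimised saddle point has C3-C8 at 2.23 Å at the transition state. For this distance, the forecast of 2.15 Å for C3-C8 came out 0.08 Å too short, which counts as a hit. Its counterpart among the forming bonds is C8-C5 at 2.54 Å. The hydrogen is located by two distances, and the calculation places O1-H1 at 1.41 Å. The forecast of 1.25 Å for O1-H1 came out 0.16 Å too short. On the nitrogen side of the same hydrogen stands N2-H1 at 1.12 Å.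

Bond orders give a second description of the same structure. For the two bonds to hydrogen, O1-H1 stands at 70% of its change in bond order, and N2-H1 stands at 68% of its change in bond order. For the two carbon-carbon bonds, C3-C8 stands at 53% of its change in bond order, and C8-C5 stands at 26% of its change in bond order. Two pairwise statements are available from these shares: O1-H1 is further along than C3-C8 at the transition state, and at the transition state, C3-C8 is further along than C8-C5. The two bonds that only change their order appear as C3-O1 with a bond order of 1.38 at the transition state and C5-N2 with a bond order of 1.56. Across the set, the four forming and breaking bonds have made 54% of their change in bond order on average, and the same analysis yields a synchronicity of 0.82 at the transition state. As to where the saddle point lies between the two sides, the blind forecast that the transition state would be central holds: the saddle point is central.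

The energies remain. The balance between the two sides is a reaction energy that comes to -14.3 kcal/mol. For the back reaction the data set implies a 70.5 kcal/mol reverse barrier above the separate products. In the forward direction the computed result is a barrier above the separate reactants that comes to 56.2 kcal/mol. Set against that figure, the blind forecast of 33.0 kcal/mol for the barrier came out 23.2 kcal/mol too low. A second calculation, at the more reliable ωB97M-V/def2-TZVP//B3LYP-D3(BJ)/def2-SVP and with each molecule at its lowest located minimum, gives this step a forward barrier of 68.1 kcal/mol.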